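Let us start at the board with what the drawing gives us, and take our time over it. `C[C:7](C)=[N+:2]([O-])[O-].CC[CH:9]=[O:5]>>CC[C@H:9]([C:7](C)(C)[N+:2](=O)[O-])[O-:5]`

On the left stand two partners. C7 carries two methyl groups and stands in a double bond to N2. N2 carries a positive charge as drawn, and it has two oxygens on it, each drawn with a negative charge. C7 has no hydrogen, and its neighbours on the left number three: the two methyl carbons and N2. The other partner is a chain of three carbons with C9 at its end. C9 carries an ethyl group and one hydrogen, and it stands in a double bond to O5.

On the right, C9 has four neighbours: the ethyl group, the hydrogen, O5 and C7. C7 has four as well: its two methyl groups, N2 and C9. N2 now has one oxygen in a double bond and one oxygen with a negative charge, and O5 carries a negative charge of its own.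

As drawn, from left to right, this step is an addition of a nitronate to an aldehyde, the carbon-carbon step of the Henry reaction.

Let us write down what has to change. One bond forms, C7-C9. C7-N2 drops to a single bond. C9-O5 drops to a single bond. That is all the drawing can tell us, and we now need the calculation. We fix our conventions on the board. Unless the sentence names something else, read every energy as electronic energy at B3LYP-D3(BJ)/ma-def2-SVP (with p functions on hydrogen) in a conductor-like polarizable continuum model of dimethyl sulfoxide and every barrier as measured from the complex of the two partners; the geometries were optimised in that medium too. The bond orders are of Wiberg's kind, in the IAO basis.

Where do C7 and C9 stand at the opening of that stretch? 1% of the way along the stretch of the path in which the bonds change, the electronic energy at B3LYP-D3(BJ)/ma-def2-SVP (with p functions on hydrogen) in a conductor-like polarizable continuum model of dimethyl sulfoxide lies 1.7 kcal/mol above the complex of the two partners; C7-C9 measures 2.70 Å (bond order 0.06).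

Now we look at C7-C9 once more. 75% of the way along that stretch, the energy lies at 7.2 kcal/mol; C7-C9 measures 1.99 Å (bond order 0.48). At 75% of that stretch the path is not yet at its end: the energy there lies 2.2 kcal/mol above the minimum at the product end of the path. The calculation gives a 5.0 kcal/mol reaction energy in electronic energy between the minima at the two ends of the path at B3LYP-D3(BJ)/ma-def2-SVP (with p functions on hydrogen) in a conductor-like polarizable continuum model of dimethyl sulfoxide.

At what point does C7-C9 reach the middle of its change? C7-C9 reaches half of its change at 70% of the stretch of the path in which the bonds change.

Where does the transition state lie? The transition state comes at 77% of that stretch. Judged by how far the bond changes have come, the transition state is late. The path has a single stage.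

How high is that saddle point? The calculation puts the step at a barrier of 7.3 kcal/mol in electronic energy above the complex of the two partners at B3LYP-D3(BJ)/ma-def2-SVP (with p functions on hydrogen) in a conductor-like polarizable continuum model of dimethyl sulfoxide. Beside it on the board we write a barrier of 8.3 kcal/mol in electronic energy above the complex of the two partners at ωB97M-V/def2-TZVP//B3LYP-D3(BJ)/ma-def2-SVP (with p functions on hydrogen) in a conductor-like polarizable continuum model of dimethyl sulfoxide.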